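`C[C@H:5]1[CH:3]=[C:7](C2CCC2)[CH2:6][S:1]1(=O)=O>>C/[CH:5]=[CH:3]/[C:7](C1CCC1)=[CH2:6].O=[S:1]=O`

`CC(C)(C)[C:7]1=[CH:3][C@H:5](C)[S:1](=O)(=O)[CH2:6]1>>CC(C)(C)[C:7](/[CH:3]=[CH:5]/C)=[CH2:6].O=[S:1]=O`

The pair shown is made of two reactions of a single class: from left to right as drawn, a cheletropic loss of sulfur dioxide from a 3-sulfolene to a diene each time.

The cyclobutyl member and the tert-butyl member share the same reacting core. Each left-hand side is a single molecule: a five-membered ring of four carbons and one sulfur, with two oxygens on the sulfur and one carbon-carbon double bond in the ring. Each right-hand side is two molecules: an open-chain diene and sulfur dioxide. The bonds that tie the sulfur into the ring, C5-S1 and C6-S1, are gone on the right, and S1 with its two oxygens makes up the sulfur dioxide. In the carbon chain, C5-C3 rises to a double bond and C7-C6 rises to a double bond, while C3-C7 drops to a single bond. The one group that changes stands on C7: a cyclobutyl ring in the cyclobutyl member, a tert-butyl group in the tert-butyl member. On both sides it sits directly on C7, an atom whose bonds to C3 and C6 change. On the left, that places it next to C6, which carries a bond to sulfur. On the right, C7 is the inner diene carbon bearing the methylene end C6.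

Two reaction energies within 1.0 kcal/mol of each other are too close to call; otherwise the more negative one is named as the lower; the same structures, those optimised at B3LYP-D3(BJ)/def2-SVP, are used at both levels; a reaction energy is, for both members, the difference between the separate, relaxed molecules of the two sides, left-hand side subtracted from right-hand side; gas phase and electronic energy are common to the four reaction energies.

At B3LYP-D3(BJ)/def2-SVP the cyclobutyl member shows a reaction energy of 10.0 kcal/mol, the tert-butyl member one of 13.5 kcal/mol; the cyclobutyl member's reaction energy is the lower of the two, by 3.5 kcal/mol.

The reaction energies at B3LYP-D3(BJ)/def2-TZVP are 14.1 kcal/mol (the cyclobutyl member) and 17.5 kcal/mol (the tert-butyl member): a difference of 3.4 kcal/mol, and the cyclobutyl member lies lower.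

Run the tert-butyl member's reaction forwards and the cyclobutyl member's backwards, on paper: the energy of that exchange is the tert-butyl member's reaction energy less the cyclobutyl member's.

As the level changes, the cyclobutyl member's reaction energy shifts by +4.1 kcal/mol, the tert-butyl member's by +4.0 kcal/mol; with its sign, the difference is +3.5 kcal/mol before and +3.4 kcal/mol after the change, 0.1 kcal/mol apart.

For this class the count runs over 397 pairs, which draw on 293 reactions: by size, reaction energies shift by 4.3 kcal/mol in the median and differences change by 0.5 kcal/mol; eight in ten differences change by no more than 1.1 kcal/mol; ranking is possible at B3LYP-D3(BJ)/def2-SVP for 300 pairs: at B3LYP-D3(BJ)/def2-TZVP the ranking comes out the same in 274, opposite in none, too close to call in 26; this pair is part of that count.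

If the pair is a new one of this class, the difference at B3LYP-D3(BJ)/def2-SVP serves as the estimate at B3LYP-D3(BJ)/def2-TZVP, to within 1.1 kcal/mol eight times out of ten; the ranking is kept in 274 of 300 ranked pairs; single reaction energies are shifted at least twice as much, 4.3 kcal/mol against 0.5 kcal/mol in the median; whether either level is right in itself, these counts do not say.

This pair: a change of 0.1 kcal/mol in the difference, within the 1.1 kcal/mol that covers eight pairs in ten; and the cyclobutyl member keeps the lower reaction energy from B3LYP-D3(BJ)/def2-SVP to B3LYP-D3(BJ)/def2-TZVP.

How often such an estimate holds was counted on some computed cases of the class; for further cases it may hold less often.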